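The reacting carbons of `[CH:2]#[C:1]c1ccccn1` are the two alkyne atoms: C1 carries the pyridine ring, joined at the ring carbon next to the nitrogen, and the terminal C2 carries a hydrogen. The second molecule, `C[S:9][OH:5]`, methanesulfenic acid, has a methyl group on sulfur S9, and its hydroxyl group consists of O5 and H5. With its labels, the step is drawn as `c1ccc([C:1]#[CH:2])nc1.C[S:9][OH:5]>>C[S@:9]([C:1](c1ccccn1)=[CH2:2])=[O:5]`. As drawn, from left to right, this step is a syn addition of a sulfenic acid to an alkyne over five centres, giving the vinyl sulfoxide. The product side holds a single molecule, `[CH2:2]=[C:1](c1ccccn1)[S@@:9](C)=[O:5]`, in which the atoms of both reactants are joined. Two bonds are new there: C1-S9, between the sulfur of the acid and the alkyne carbon that bears the ring, and C2-H5, between the terminal carbon and the hydrogen of the acid. One bond is gone: O5-H5, which joined that hydrogen to the oxygen. C2-C1, a triple bond in the alkyne, is drawn as a double bond in the product, where C2 is a methylene end with two hydrogens. O5, a hydroxyl oxygen in the acid, is bound to sulfur alone in the product, and the sulfur-oxygen bond is drawn double there. In the product S9 is a stereocentre, drawn in one configuration. The geometries, the harmonic frequencies and the energies all come from one level, B3LYP-D3(BJ)/def2-SVP in the gas phase; throughout this class two molecules become one; each reaction energy is the difference between the separate, relaxed molecules of the two sides: what the product side has, less what the reactant side has; each species counts as an ideal gas at 1 atm, 298.15 K. The correction of this step is +15.4 kcal/mol: its reaction energy is -31.0 kcal/mol in electronic energy and -15.6 kcal/mol in free energy. Two molecules end as one, so free motion has turned into vibration: the entropy term alone comes to +13.4 kcal/mol; the remaining +2.0 kcal/mol of the correction comes from zero-point energy and thermal enthalpy. Leaving the class aside and counting all 22,021 computed steps in which two molecules become one, none larger than 28 non-hydrogen atoms, around a median of +18.1 kcal/mol, four in five of the corrections lie from +16.1 kcal/mol to +19.7 kcal/mol; for a similar step of a class not counted here: add 18.1 kcal/mol to its electronic reaction energy; margin 2.0 kcal/mol. That margin comes from the classes counted, most of them cycloadditions, and does not hold for every class: many steps that join two molecules add only about 15 kcal/mol. Among 289 counted steps of this class the median correction is +15.2 kcal/mol; +14.0 kcal/mol to +16.5 kcal/mol holds four in five; this step's own correction lies inside that range. The reaction energy in free energy of a further step of this class is estimated by its electronic reaction energy plus 15.2 kcal/mol, the margin being 1.3 kcal/mol, that range's farthest reach from its median; the two margins come from how far the corrections scatter; the error of the level itself is in neither. On this step the coarser rule gives -12.9 kcal/mol against -15.6 kcal/mol computed: 2.7 kcal/mol apart, outside the coarser rule's margin of 2.0 kcal/mol. The class's rule yields -31.0 kcal/mol plus 15.2 kcal/mol, that is -15.8 kcal/mol, and leaves 0.2 kcal/mol to the computed -15.6 kcal/mol: inside the class's margin of 1.3 kcal/mol; here the class's rule comes nearer.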